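`COC(=O)C[C@@H:7]([CH:5]=[CH2:3])[O:4][C:1](C)=[CH2:8]`

What does exchanging the (methoxycarbonyl)methyl group on C7 for a 2-furyl group do to the barrier of this rearrangement and to its transition state?

Both reactions keep the same six reacting atoms, C1, O4, C7, C5, C3 and C8, and make the same changes. In each, C8-C3 forms and O4-C7 breaks, while C1-O4 rises to a double bond and C7-C5 rises to a double bond; C8-C1 drops to a single bond and C5-C3 drops to a single bond. In each, the reacting atoms form a ring of six atoms at the transition state, a boat.

Only the group on C7 differs: `COC(=O)C[C@@H:7]([CH:5]=[CH2:3])[O:4][C:1](C)=[CH2:8]` against `C[C:1]([O:4][C@H:7](c1ccco1)[CH:5]=[CH2:3])=[CH2:8]`. In the (methoxycarbonyl)methyl member a methylene joins C7 to the ester group; in the 2-furyl member C7 is bonded directly to a carbon of the furan ring. The change sits directly on a reacting atom, the atom at which O4-C7 breaks.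

How high is the barrier in each member? Does the transition state differ at O4-C7, at C8-C3, or at both? How evenly do the bonds change, and where does each step end?

The energies come under one convention: unless something else is named, an energy here is an electronic energy at ωB97M-V/def2-TZVP on geometries from B3LYP-D3(BJ)/def2-SVP in the gas phase, and a barrier is counted from the reactant at its lowest located minimum. In the calculation, from the 2-furyl member to the (methoxycarbonyl)methyl member the barrier in electronic energy above the reactant at its lowest located minimum at ωB97M-V/def2-TZVP//B3LYP-D3(BJ)/def2-SVP in the gas phase goes up by 3.5 kcal/mol, from 30.7 kcal/mol to 34.2 kcal/mol.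

For the saddle points, the bond orders are of Wiberg's kind, in the IAO basis, at B3LYP-D3(BJ)/def2-SVP. The bond to take up now is O4-C7, with the changed atom at one end, and beside it the overall progress of the two bonds. The two members are about the same in the O4-C7 distance and the mean share of their change in bond order that the two forming and breaking bonds have made, all at the transition state. Then comes C8-C3, whose atom C3 stands two bonds from C7 in the reactant. C8-C3 at the transition state of the 2-furyl member, 2.66 Å, is longer than that bond at the transition state of the (methoxycarbonyl)methyl member, 2.45 Å.

Which of the two bonds is further along in each member? At the transition state of the 2-furyl member, O4-C7 is further along than C8-C3. Likewise, at the transition state of the (methoxycarbonyl)methyl member, C8-C3 is less advanced than O4-C7. How evenly do they change? The synchronicity at the transition state of the (methoxycarbonyl)methyl member, 0.64, is larger than that at the transition state of the 2-furyl member, 0.47.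

Where does each step end? The reaction energy in electronic energy between the separate, relaxed molecules of the two sides at ωB97M-V/def2-TZVP//B3LYP-D3(BJ)/def2-SVP in the gas phase for the (methoxycarbonyl)methyl member, -19.4 kcal/mol, is higher than that for the 2-furyl member, -25.0 kcal/mol. For a second pair of barriers, the barrier in electronic energy above the reactant at its lowest located minimum at B3LYP-D3(BJ)/def2-SVP in the gas phase for the (methoxycarbonyl)methyl member, 26.5 kcal/mol, is higher than that for the 2-furyl member, 21.7 kcal/mol.

Does the barrier go along with the C8-C3 distance at the transition state?

In this pair the lower barrier in electronic energy above the reactant at its lowest located minimum at ωB97M-V/def2-TZVP//B3LYP-D3(BJ)/def2-SVP in the gas phase goes with the longer C8-C3 distance at the transition state.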